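`N[CH:8](O)[NH:9][CH:3](O)O`

C3 bears two hydroxyl groups, C8 bears a hydroxyl group and an amino group, and the nitrogen N9 stands next to both carbons: `N[CH:8](O)[NH:9][CH:3](O)O>>N/[C:8](O)=[NH+:9]\[C-:3](O)O.[H][H]`. The steps of one class all share one pattern of changing bonds between the same elements; in this step a hydrogen-hydrogen bond forms, two carbon-hydrogen bonds break and a carbon-nitrogen single bond becomes a double bond; the members are steps that start from one molecule, taken from two public data sets and computed anew. For the class it counts which bonds change and which of them share an atom, nothing else in the molecule; no member has more than 7 non-hydrogen atoms.

The reactant `N[CH:8](O)[NH:9][CH:3](O)O` is a single open chain of seven non-hydrogen atoms, with C8, N9 and C3 as its central run. Each of the two carbons also holds one reacting hydrogen, H8 on C8 and H3 on C3, and N9 holds one hydrogen of its own. H3 and H8 stand on the two sides of N9, and the reactant has no bond between them. C3-H3 breaks and C8-H8 breaks in the same step, and H3-H8 forms, which gives dihydrogen, `[H][H]`, as a separate molecule. C8-N9 rises to a double bond in the other product, `N/[C:8](O)=[NH+:9]\[C-:3](O)O`, which is drawn with a formal positive charge on N9 and a formal negative charge on C3. Neither C3 nor C8 bears a hydrogen in that product; counted by bond order, N9 now has four bonds, C8 has four and C3 has three.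

The two barriers are taken from the minimum at the reactant end of the path; one level serves throughout, B3LYP-D3(BJ)/def2-SVP, for geometries and harmonic frequencies too; free energies are for an ideal gas at 1 atm, 298.15 K; in this class one molecule passes through the saddle point. To reach a free energy of activation the electronic barrier is corrected for zero-point energy, for thermal enthalpy and, through minus the temperature times its change, for entropy. This step's barrier is 71.8 kcal/mol in electronic energy and 66.1 kcal/mol in free energy: a correction of -5.7 kcal/mol. Over 40 counted steps of the class: a median correction of -5.8 kcal/mol, -6.7 kcal/mol to -4.6 kcal/mol for four in five; this step's correction lies inside that range. A margin of 1.2 kcal/mol around the electronic barrier less 5.8 kcal/mol took in at least four in five of these steps: keep it for a further step. On this step the rule predicts 66.0 kcal/mol, the calculation finds 66.1 kcal/mol, 0.1 kcal/mol away, inside the margin. With the geometries unchanged, a better level, ωB97M-V/def2-TZVP, gives this step an electronic barrier of 83.4 kcal/mol.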